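The bonds to be made and broken are read from the step as drawn: `CO/[CH:4]=[CH:8]/[CH:6]=[CH:2]/C.C/[CH:5]=[CH:9]/[N+](=O)[O-]>>CO[C@@H:4]1[CH:8]=[CH:6][C@H:2](C)[C@H:9]([N+](=O)[O-])[C@H:5]1C`. The step drawn here, read from left to right, is a Diels-Alder reaction. The diene `C/[CH:2]=[CH:6]/[CH:8]=[CH:4]/OC` is an open chain of five carbons, with one double bond between C4 and C8 and another between C6 and C2, both drawn trans and joined through the single bond C6-C8. Its end carbons bear the substituents: a methoxy group on C4 and a methyl group on C2. The dienophile `C/[CH:5]=[CH:9]/[N+](=O)[O-]` has a single trans double bond, C9-C5, with a nitro group on C9 and a methyl group on C5. Two new carbon-carbon bonds form between these molecules. C2-C9 forms between the methyl-bearing end of the diene and the nitro-bearing carbon, and C4-C5 forms between the methoxy-bearing end and the methyl-bearing carbon. The product `CO[C@@H:4]1[CH:8]=[CH:6][C@H:2](C)[C@H:9]([N+](=O)[O-])[C@H:5]1C` is one molecule with a six-membered carbocycle, running C4, C8, C6, C2, C9, C5. C8-C4 drops to a single bond, C2-C6 drops to a single bond, and C9-C5 drops to a single bond, so three drawn double bonds are gone. C6-C8 rises to a double bond, the one drawn in the ring. No pair of bonded atoms is separated. C4, C2, C9 and C5 are stereocentres in the product, each with its configuration drawn. A reaction energy here is the product side's energy less the reactant side's, taken between the separate, relaxed molecules of the two sides; in this class two molecules become one; everything here is at B3LYP-D3(BJ)/def2-SVP in the gas phase, the geometries and harmonic frequencies too. The correction of this step is +5.1 kcal/mol: its reaction energy is -37.9 kcal/mol in electronic energy and -32.8 kcal/mol with zero-point energy. The correction is a change in zero-point energy, the energy that every vibration keeps even at absolute zero: one molecule made from two has more vibrations than the two had together. Leaving the class aside and counting all 22,029 computed steps in which two molecules become one, none larger than 28 non-hydrogen atoms, the median correction is +4.5 kcal/mol, four in five from +3.4 kcal/mol to +5.6 kcal/mol; for a similar step of a class not counted here: add 4.5 kcal/mol to its electronic reaction energy; margin 1.1 kcal/mol. That count is mostly of cycloadditions, though, and a whole class of any kind can lie outside its margin. Set apart as this class, 4,083 counted steps show a median correction of +5.1 kcal/mol, with +3.6 kcal/mol to +5.6 kcal/mol for four in five; this step's own correction lies inside that range. On a further step of the class the estimate of the reaction energy with zero-point energy is its electronic reaction energy plus 5.1 kcal/mol, give or take 1.5 kcal/mol, that range's farthest reach from its median; neither margin says how accurate a reaction energy is at this level: each measures the spread of the correction. Here the rule by the count of molecules yields -33.4 kcal/mol and the calculation -32.8 kcal/mol: a gap of 0.6 kcal/mol, inside that rule's margin of 1.1 kcal/mol. With the class's median, -37.9 kcal/mol plus 5.1 kcal/mol, the estimate for this step, -32.8 kcal/mol, meets the computed value to the tenth; on this step the class's rule is the closer of the two.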